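In `FC(F)(F)[C:4]#[N+:3][S-:9].FC(F)(F)[N:1]=[CH2:7]>>FC(F)(F)[C:4]1=[N:3][S:9][N:1](C(F)(F)F)[CH2:7]1`, two bonds have to be made, C4-C7 and S9-N1, and no bond is broken outright. Carbon C4 carries a trifluoromethyl group and is bonded to N3, which bears the terminal sulfur S9. In the other partner, N1 carries the second trifluoromethyl group and is joined by a double bond to the methylene end C7. C7-N1 drops to a single bond, and C4-N3, drawn triple on the left, is drawn double on the right. With C4 bonded to C7 and S9 bonded to N1, a ring closes through C4, N3, S9, N1 and C7. The product `FC(F)(F)[C:4]1=[N:3][S:9][N:1](C(F)(F)F)[CH2:7]1` holds a five-membered ring, and the formal charges on N3 and S9 are gone. As drawn, from left to right, this step is a 1,3-dipolar cycloaddition of a nitrile sulfide to an imine. This way round is computed here as a rival to the other one; whether partners of these two kinds take it in an experiment is not said here.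

How high does the saddle point of this step lie, and above what? Does one number serve for every zero, every level of theory and every medium that the calculation covers? Throughout this discussion, barriers are counted from the separated molecules; unless something else is named they are given in electronic energy, in the gas phase, at ωB97M-V/def2-TZVP//B3LYP-D3(BJ)/def2-SVP. The calculation then gives a barrier in electronic energy above the separated molecules at ωB97M-V/def2-TZVP//B3LYP-D3(BJ)/def2-SVP in the gas phase that comes to 7.4 kcal/mol.

The separated molecules are one starting point. The two partners also form a complex at the reactant end of the path, and that minimum is a starting point of its own. From it, the same saddle point stands at a barrier in electronic energy above the complex of the two partners at ωB97M-V/def2-TZVP//B3LYP-D3(BJ)/def2-SVP in the gas phase that comes to 10.4 kcal/mol. How far apart do the two zeros lie at the level of the geometries? Counted from the complex of the two partners the barrier in electronic energy at B3LYP-D3(BJ)/def2-SVP in the gas phase is 5.5 kcal/mol higher than counted from the separated molecules. One caution: in a basis of this size each partner borrows the other's basis functions once the two are close, which lowers the complex and the transition state by a few kcal/mol against the separated molecules (basis-set superposition).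

Now the geometries stay fixed and the method used for the energies changes. Across the levels at hand, the barrier in electronic energy above the separated molecules in the gas phase, always with the saddle point and the minima on both sides as optimised at B3LYP-D3(BJ)/def2-SVP, comes to 3.0 kcal/mol at B3LYP-D3(BJ)/def2-SVP, 3.5 kcal/mol at B3LYP-D3(BJ)/6-31G(d), 7.0 kcal/mol at M06-2X/6-311+G(d,p), 9.5 kcal/mol at ωB97X-D/def2-TZVP and 7.4 kcal/mol at ωB97M-V/def2-TZVP. Three of these can be read against the level of the geometries themselves. For the first comparison, in electronic energy in the gas phase, the change from B3LYP-D3(BJ)/def2-SVP to B3LYP-D3(BJ)/6-31G(d)//B3LYP-D3(BJ)/def2-SVP moves the barrier, counted from the separated molecules, by 0.5 kcal/mol, which counts as about the same. For the second, in electronic energy in the gas phase, the change from B3LYP-D3(BJ)/def2-SVP to M06-2X/6-311+G(d,p)//B3LYP-D3(BJ)/def2-SVP raises the barrier, counted from the separated molecules, by 4.0 kcal/mol. For the third, in electronic energy in the gas phase, the change from B3LYP-D3(BJ)/def2-SVP to ωB97X-D/def2-TZVP//B3LYP-D3(BJ)/def2-SVP raises the barrier, counted from the separated molecules, by 6.5 kcal/mol.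

The medium is the last thing to vary. Going from the gas phase to a conductor-like polarizable continuum model of acetonitrile at B3LYP-D3(BJ)/def2-SVP, in electronic energy, raises the barrier, counted from the separated molecules, by 1.1 kcal/mol. Two continuum treatments of a second solvent come next. Here, going from the gas phase to a conductor-like polarizable continuum model of toluene at B3LYP-D3(BJ)/def2-SVP, in electronic energy, moves the barrier, counted from the separated molecules, by 0.6 kcal/mol, which counts as about the same. Then going from the gas phase to the SMD (solvation model based on density) continuum model of toluene at B3LYP-D3(BJ)/def2-SVP, in electronic energy, moves the barrier, counted from the separated molecules, by 1.0 kcal/mol, which counts as about the same.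

Where does the step lead? The step has a reaction energy in electronic energy between the minima at the two ends of the path at ωB97M-V/def2-TZVP//B3LYP-D3(BJ)/def2-SVP in the gas phase that comes to -47.2 kcal/mol. It also has a reaction energy in electronic energy between the minima at the two ends of the path at B3LYP-D3(BJ)/def2-SVP in the gas phase that comes to -34.5 kcal/mol.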